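I start with what is drawn. The ylide is `C/[N+:1]([CH2-:2])=[CH:5]\C#N`. N1 carries a methyl group and a formal positive charge. C2 is a bare methylene end with the formal negative charge. C5 bears a cyano group. The alkene is `COC(=O)[CH:6]=[CH2:9]`. C6 carries the methyl ester group, and C9 is an unsubstituted methylene end. C5-C6 forms and C2-C9 forms in the same step. The product `COC(=O)[C@@H]1CCN(C)[C@H]1C#N` holds a five-membered ring. The shape at the saddle point is exo, with the ester carbonyl group s-cis to the reacting C6-C9 double bond.

How high is the climb? The forecaster reasoned that the methylene end of the ylide stays strongly nucleophilic despite the cyano group at the other end. It reasoned that this end meets the better electrophilic carbon of the acrylate. The forecaster judged the ylide to be reactive and the alkene to be activated, so it expected a small positive barrier. For the reaction energy, the forecaster argued that two pi bonds become two sigma bonds and that the charge separation of the ylide is cancelled. It expected a strongly negative value.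

Now I need energies, and a convention comes with them: what follows is electronic energy at ωB97M-V/def2-TZVP on geometries from B3LYP-D3(BJ)/def2-SVP in the gas phase wherever nothing else is named, with each barrier counted from the separated molecules. With that fixed, I get a barrier in electronic energy above the separated molecules at ωB97M-V/def2-TZVP//B3LYP-D3(BJ)/def2-SVP in the gas phase that comes to -4.4 kcal/mol. The blind forecast of 8.0 kcal/mol for the barrier in electronic energy above the separated molecules at ωB97M-V/def2-TZVP//B3LYP-D3(BJ)/def2-SVP in the gas phase was 12.4 kcal/mol too high. On to the energy of the ring closure. The blind forecast of -48.0 kcal/mol for the reaction energy in electronic energy between the separate, relaxed molecules of the two sides at ωB97M-V/def2-TZVP//B3LYP-D3(BJ)/def2-SVP in the gas phase was 16.4 kcal/mol too high.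

That was one way to quote this saddle point. I keep the geometries and go through the levels: the barrier in electronic energy above the separated molecules in the gas phase, always with the saddle point and the minima on both sides as optimised at B3LYP-D3(BJ)/def2-SVP, comes to -8.0 kcal/mol at B3LYP-D3(BJ)/def2-SVP, -5.1 kcal/mol at B3LYP-D3(BJ)/def2-TZVP, -4.3 kcal/mol at M06-2X/def2-TZVP, -5.8 kcal/mol at ωB97X-D/def2-SVP and -4.4 kcal/mol at ωB97M-V/def2-TZVP. I take each shift against the geometry's own level. With the basis set changed, in electronic energy in the gas phase, the change from B3LYP-D3(BJ)/def2-SVP to B3LYP-D3(BJ)/def2-TZVP//B3LYP-D3(BJ)/def2-SVP raises the barrier, counted from the separated molecules, by 2.8 kcal/mol. For the next functional, in electronic energy in the gas phase, the change from B3LYP-D3(BJ)/def2-SVP to M06-2X/def2-TZVP//B3LYP-D3(BJ)/def2-SVP raises the barrier, counted from the separated molecules, by 3.7 kcal/mol. Then the third: in electronic energy in the gas phase, the change from B3LYP-D3(BJ)/def2-SVP to ωB97X-D/def2-SVP//B3LYP-D3(BJ)/def2-SVP raises the barrier, counted from the separated molecules, by 2.2 kcal/mol. The medium remains. For toluene, going from the gas phase to a conductor-like polarizable continuum model of toluene at B3LYP-D3(BJ)/def2-SVP, in electronic energy, moves the barrier, counted from the separated molecules, by 0.9 kcal/mol, which counts as about the same. For acetonitrile, going from the gas phase to a conductor-like polarizable continuum model of acetonitrile at B3LYP-D3(BJ)/def2-SVP, in electronic energy, raises the barrier, counted from the separated molecules, by 1.8 kcal/mol.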